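Student: For `FC(F)(F)[C:3]#[N+:6][N-:5]c1ccccc1.Br[C:8]#[CH:9]>>FC(F)(F)[c:3]1[n:6][n:5](-c2ccccc2)[c:8](Br)[cH:9]1`, how high is the barrier, and what does the transition state look like?

Tutor: The first thought of the forecaster was that the phenyl ring on N5 and the bromine on C8 would meet at one and the same forming bond. Before we follow that thought, let us read the drawing slowly, since everything else rests on it. C3 carries the trifluoromethyl group, N5 carries the phenyl ring, and N6 stands between them. C8 carries the bromine, and C9 carries the hydrogen. The product is a five-membered ring holding C3, N6, N5, C8 and C9. Two new bonds close it, C3-C9 and N5-C8.

The step drawn here, read from left to right, is a 1,3-dipolar cycloaddition of a nitrile imine to an alkyne.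

Partner A is `FC(F)(F)[C:3]#[N+:6][N-:5]c1ccccc1`, which bears C3, N5 and N6, and partner B is `[CH:9]#[C:8]Br`, which bears C8 and C9.

With the names in place, we can go back to the forecaster. The forecaster reasoned that the interaction at the N5-C8 end would be the weaker one. It reasoned that N5-C8 should therefore stay longer than C3-C9 at the saddle point. Next came the height of the climb. The forecaster judged partner A to be a reactive dipole. It thought that partner B should offer an accessible in-plane pi system. The forecaster assumed that these two features should set the barrier above the complex of the two partners. It assumed that the gain from closing the new ring would appear only late on the path. The forecaster concluded that a strongly exothermic closure should go with an early transition state. Both forming bonds would then stand well above their final lengths.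

Now let us take the calculation one question at a time, starting with geometry, because distances are the easiest thing to picture. The optimised structure has C3-C9 measuring 2.30 Å at the transition state. The forecast of 2.20 Å for C3-C9 is 0.10 Å shorter than the calculated value and counts as a hit. For the other new bond the saddle point shows N5-C8 measuring 2.63 Å, and the forecast of 2.42 Å for N5-C8 is 0.21 Å shorter than the calculated value. To give those distances a scale, look at the finished ring, which has C3-C9 measuring 1.41 Å at the product end of the path and N5-C8 measuring 1.37 Å.

Distances alone tell you only part of the story, so you will want a second measure of how far the bonds have come. Charges are IAO charges and bond orders are Wiberg bond orders in the IAO basis, at B3LYP-D3(BJ)/def2-SVP. At the saddle point the calculation has a C3-C9 bond order of 0.22 at the transition state and an N5-C8 bond order of 0.13. Three neighbouring bonds belong in the same view, with an N6-N5 bond order of 1.50, a C3-N6 bond order of 2.03 and a C9-C8 bond order of 2.63. Expressed as progress, C3-C9 stands at 16% of its change in bond order, and N5-C8 stands at 10% of its change in bond order. The two forming bonds have made 13% of their change in bond order on average. The structure comes with a synchronicity of 0.77 at the transition state. The blind forecast that the transition state would be early holds: the saddle point is early. The path has a single stage, and along the path C3-C9 changes before N5-C8.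

What about charge and orbitals? The two partners stand with a net charge of 0.01 e on partner A at the transition state and a net charge of -0.01 e on partner B at the transition state. On the frontier orbitals, the gap from the HOMO of partner A to the LUMO of partner B at B3LYP-D3(BJ)/def2-SVP, 6.5 eV, is larger than the gap from the HOMO of partner B to the LUMO of partner A at B3LYP-D3(BJ)/def2-SVP, 5.3 eV.

That leaves the energies, which we have kept for the end on purpose. What follows is electronic energy at ωB97X-D/def2-TZVP on geometries from B3LYP-D3(BJ)/def2-SVP in the gas phase, with each barrier counted from the complex of the two partners, wherever nothing else is named. One useful way to open up a climb is to split it into the price of bending each partner and the attraction between them. The 8.7 kcal/mol of electronic energy to distort partner A, the 4.8 kcal/mol of electronic energy to distort partner B and the electronic interaction energy of -10.2 kcal/mol between them add up to the barrier of 3.3 kcal/mol in electronic energy above the separated molecules at B3LYP-D3(BJ)/def2-SVP in the gas phase. The whole step comes out with a -111.5 kcal/mol reaction energy at ωB97X-D/def2-TZVP//B3LYP-D3(BJ)/def2-SVP in the gas phase, in electronic energy, between the minima at the two ends of the path. Last comes the climb you asked about, where the calculation gives a barrier of 13.1 kcal/mol at ωB97X-D/def2-TZVP//B3LYP-D3(BJ)/def2-SVP in the gas phase, in electronic energy, above the complex of the two partners. The blind forecast of 12.5 kcal/mol for the barrier in electronic energy above the complex of the two partners at ωB97X-D/def2-TZVP//B3LYP-D3(BJ)/def2-SVP in the gas phase lies 0.6 kcal/mol under the calculated value and counts as a hit.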